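`CC/[CH:7]=[N+:2](/C)[O-:4].C/[CH:1]=[CH:3]/CO`

Student: What happens to this ring closure if the methoxy group on C3 of the alkene is replaced by a hydroxymethyl group?

Tutor: Start with that single change. The hydroxymethyl member uses the alkene `C/[CH:1]=[CH:3]/CO` and the methoxy member uses `CO/[CH:3]=[CH:1]/C`. In the methoxy alkene an oxygen is joined directly to C3. In the hydroxymethyl alkene a carbon stands there, and the oxygen sits on that carbon. C1 carries a methyl group in both, and the partner is the same dipole, `CC/[CH:7]=[N+:2](/C)[O-:4]`. The whole hydroxymethyl reaction, as drawn, is `CC/[CH:7]=[N+:2](/C)[O-:4].C/[CH:1]=[CH:3]/CO>>CC[C@@H:7]1[N:2](C)[O:4][C@H:1](C)[C@H:3]1CO`.

Now see where the change sits. C7-C3 forms and O4-C1 forms, and a ring of five atoms closes through C7, N2, O4, C1 and C3. C3-C1 drops to a single bond, and so does C7-N2. The varied group therefore stands on an atom that gains a bond. That leaves three open questions. How high is the barrier in each member? What do the two transition states look like? Where does each reaction end?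

Take the barrier now. Here the level is ωB97M-V/def2-TZVP//B3LYP-D3(BJ)/def2-SVP in the gas phase, energies are told in electronic energy and a barrier is measured from the separated molecules, save where something else is named. In the calculation, going from the methoxy member to the hydroxymethyl member lowers the barrier in electronic energy above the separated molecules at ωB97M-V/def2-TZVP//B3LYP-D3(BJ)/def2-SVP in the gas phase by 4.3 kcal/mol, from 18.5 kcal/mol to 14.2 kcal/mol.

For the transition states, one convention comes in: charges are IAO charges and bond orders are Wiberg bond orders in the IAO basis, at B3LYP-D3(BJ)/def2-SVP. How far along the path do they stand? The transition state is early in both members.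

The group stands on C3. The bond to ask about next is C7-C3, and then O4-C1. How long is each at the transition state, and what happens at the oxygen? The two members are about the same in the C7-C3 distance, the O4-C1 distance and the charge on O4, all at the transition state.

Next look at the carbon that carries the group. At C3 itself, the charge on C3 at the transition state of the methoxy member, 0.01 e, is more positive than that at the transition state of the hydroxymethyl member, -0.21 e. Its neighbour in the alkene comes next: the charge on C1 at the transition state of the hydroxymethyl member, -0.06 e, is more positive than that at the transition state of the methoxy member, -0.09 e. On the dipole side, the charge on C7 at the transition state of the hydroxymethyl member, -0.02 e, is more positive than that at the transition state of the methoxy member, -0.05 e.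

Now for the end of the step. Once both rings have closed, the reaction energy in electronic energy between the separate, relaxed molecules of the two sides at ωB97M-V/def2-TZVP//B3LYP-D3(BJ)/def2-SVP in the gas phase for the hydroxymethyl member, -33.9 kcal/mol, is lower than that for the methoxy member, -31.4 kcal/mol.

Finally, for the method that built the geometries, the calculation finds that the barrier in electronic energy above the separated molecules at B3LYP-D3(BJ)/def2-SVP in the gas phase for the methoxy member, 12.8 kcal/mol, is higher than that for the hydroxymethyl member, 8.9 kcal/mol.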